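How high is the barrier of the step drawn here, and what does its transition state look like?

`O=C([O-])c1ccc([S@+:1](Cc2ccc(Cl)cc2)[O-:8])cn1.[CH2:4](C(NC)=O)[Cl:7]>>CNC(=O)[CH2:4][O:8][S@@+:1](Cc1ccc(Cl)cc1)c1ccc(C(=O)[O-])nc1.[Cl-:7]`

The step is a substitution of halide by an anion.

Read the structures before you touch any number. What do you see in the substrate? S1 bears a formal positive charge, and O8, bonded to it, bears a formal negative charge. S1 also carries a pyridine ring with a carboxylate on it, and a methylene group joined to a chlorine-bearing benzene ring. And in the chloroacetamide? C4 is a methylene carbon bonded to Cl7 and to the carbonyl carbon of the amide, whose nitrogen carries a methyl group.

What has to change? Two bonds: O8-C4 forms and C4-Cl7 breaks. In the product, O8 bridges S1 and C4, and Cl7 is a chloride ion.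

That leaves you with several open questions. How long are these two bonds at the transition state? How are O8 and Cl7 placed around C4? What becomes of S1-O8? Which molecule gives up charge to the other?

Take the lengths now. The chloroacetamide has C4-Cl7 of length 1.78 Å at the path's start. The saddle point shows lengths of 1.79 Å for O8-C4 and 2.53 Å for C4-Cl7 at the transition state. Compare O8-C4 at 1.46 Å at the product end.

What about the placing of the atoms around C4? The optimised structure shows O8-C4-Cl7 at 162° at the saddle point.

Lengths are one measure, so let us add a second. GFN2-xTB yielded the Wiberg bond orders and the charges. For the two bonds in play, you read an O8-C4 bond order of 0.51 at the transition state and a C4-Cl7 bond order of 0.30. And S1-O8, drawn as a single bond on both sides of the equation? The calculation assigns it an S1-O8 bond order of 1.45.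

Which molecule gives electrons, then? The substrate has given up charge at the saddle point, and the chloroacetamide has taken up charge at the saddle point.

Now you can return to the opening question, and for that you need energies. The scale is gas-phase free energy (1 atm, 298 K, low modes treated after Grimme), from the separated molecules, save where noted. The origin of both geometries and energies is a neural network potential, OrbMol v2. For this step, the calculation gives a barrier of 37.3 kcal/mol. The barrier belongs to one starting conformer.

And where does the step finish on the energy scale? The computed products and reactants differ by a reaction energy of 50.0 kcal/mol, between the separate, relaxed molecules of both sides. The potential was fitted to ωB97M-V with def2-TZVPD.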